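Question: how does the formyl carbon-hydrogen bond of `O=[CH:5]O` add across the carbon-nitrogen double bond of `[H]/[N:1]=[CH:6]\C(O)(O)O` to give `O=C(O)NCC(O)(O)O`, what does the saddle point look like, and what does the step cost?

The forecaster pictured one motion on seeing the structures. It reasoned that the nitrogen would attack the carbonyl carbon with its lone pair while the hydrogen would leave that carbon as a hydride-like particle and settle on the imine carbon. The forecaster thought that the hydrogen would have to bridge two carbons whose separation would be dictated by the closing nitrogen-carbon contact. It reasoned that the bond to be broken should be hard to break. The forecaster argued that the carbonyl oxygen would take up the density pushed in by nitrogen. It thought that the hydroxyl group on the same carbon would work mildly against the attack. The forecaster judged that the trihydroxymethyl group should make the imine carbon more willing to accept the hydrogen, and that it would blunt the nitrogen somewhat. From these points the forecaster expected a cost above that of a plain proton transfer and below that of a homolytic cleavage. The forecaster reasoned that heat would be released, so the saddle point should not lie near the product side. It pictured the hydrogen roughly midway between the two carbons, and it guessed a central transition state. The breaking bond was expected to be stretched, and the forming bond to hydrogen was expected to be a little longer than the breaking one.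

Now the calculation. For the names used below, partner A is `O=[CH:5]O`, which bears H5 and C5, and partner B is `[H]/[N:1]=[CH:6]\C(O)(O)O`, which bears N1 and C6. As drawn, N1-C5 forms, C6-H5 forms and C5-H5 breaks, and C6-N1 drops to a single bond. The reacting atoms N1, C5, H5 and C6 make up a ring of four atoms at the transition state, and the path runs in one stage.

The geometry comes next, starting with the bond that breaks. The optimised saddle point has C5-H5 measuring 1.34 Å at the transition state, against C5-H5 measuring 1.11 Å at the reactant end of the path. On this length, the blind forecast of 1.40 Å for C5-H5 at the transition state is 0.06 Å longer than the calculated value and counts as a hit. The hydrogen's new contact appears as C6-H5 measuring 1.77 Å, and it ends as C6-H5 measuring 1.10 Å at the product end of the path. The blind forecast of 1.45 Å for C6-H5 at the transition state is 0.32 Å shorter than the calculated value. The hydrogen thus sits more towards C5 than in the forecaster's roughly midway picture. The remaining new bond is found as N1-C5 measuring 1.55 Å.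

How far have the bonds come? Here charges are IAO charges and bond orders are Wiberg bond orders in the IAO basis, at B3LYP-D3(BJ)/def2-SVP. By that count N1-C5 has made 63% of its change in bond order at the transition state, while C5-H5 has made 38% of its change in bond order. For the hydrogen's new bond, C6-H5 has made 25% of its change in bond order. Over the set, the three forming and breaking bonds have made 42% of their change in bond order on average. As to where the saddle point lies: the blind forecast that the transition state would be central holds: the saddle point is central.

Last, the energy. The convention is this: what follows is electronic energy at ωB97M-V/def2-TZVP on geometries from B3LYP-D3(BJ)/def2-SVP in the gas phase wherever nothing else is named, with each barrier counted from the complex of the two partners. The step comes with a reaction energy of -29.8 kcal/mol in electronic energy between the minima at the two ends of the path at ωB97M-V/def2-TZVP//B3LYP-D3(BJ)/def2-SVP in the gas phase. The climb to the four-atom ring comes out as a barrier of 84.8 kcal/mol in electronic energy above the complex of the two partners at ωB97M-V/def2-TZVP//B3LYP-D3(BJ)/def2-SVP in the gas phase. Set against that value, the blind forecast of 38.0 kcal/mol for the barrier in electronic energy above the complex of the two partners at ωB97M-V/def2-TZVP//B3LYP-D3(BJ)/def2-SVP in the gas phase lies 46.8 kcal/mol under the calculated value.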